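Let us begin with what the forecaster could see: the two structures, the bonds that change, the level and the medium. It could see no number of the calculation, so we keep every number off the board for now. On the board stands this reaction: `c1ccc([N-:8][N+:5]#[CH:2])cc1.CO[CH:1]=[CH2:4]>>CO[C@@H:1]1[CH:2]=[N:5][N:8](c2ccccc2)[CH2:4]1`. As drawn, from left to right, this step is a 1,3-dipolar cycloaddition of a nitrile imine to an alkene. Partner A is `[CH:2]#[N+:5][N-:8]c1ccccc1`, which bears C2, N5 and N8, and partner B is `[CH2:4]=[CH:1]OC`, which bears C1 and C4.

We read the drawing from left to right. In partner A, C2 carries one hydrogen and is drawn triple-bonded to N5, which bears the formal plus. N8 bears the formal minus and the phenyl ring. In partner B, C1 carries the methoxy group and C4 is the methylene end of the double bond. Two bonds form, C2-C1 and N8-C4, and a five-membered ring closes from C1, C2, N5, N8 and C4. On the right, C1-C4 drops to a single bond, C2-N5 is drawn double, and the methoxy group stays on C1.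

From these structures the forecaster reasoned that the methoxy group should polarise C1-C4, with C4 as the nucleophilic end and C1 as the atom best able to tolerate positive character. It reasoned that C2 would be the more electrophilic end of partner A and, mistakenly, that C1 would suit it best, though an electrophilic end is best matched by the nucleophilic C4. The forecaster expected C2-C1 to be the more advanced bond at the transition state, and it expected N8-C4 to lag behind. The forecaster concluded with one distance for each bond.

For the height of the climb, the forecaster thought that the frontier-orbital gap to this alkene should be small, so the electronic barrier should be low. It reasoned that the main cost in free energy would come from bringing two molecules together and freezing their translations and rotations. The forecaster concluded with a single figure for that barrier. The forecaster judged that a low barrier, a strongly exergonic reaction, two forming bonds still long and a dipole only beginning to bend should make the transition state early.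

Now we turn to the calculation. The path has a single stage, and the saddle point has a single imaginary frequency of 397i cm-1.

The product ring gives us a yardstick for the distances: the calculation has C2-C1 at 1.52 Å at the product end of the path and N8-C4 at 1.46 Å. Back at the saddle point, the optimised structure has C2-C1 at 2.23 Å at the transition state. The forecast of 2.15 Å for C2-C1 turned out 0.08 Å too short, which counts as a hit. At the nitrogen end we find N8-C4 at 2.42 Å, and the forecast of 2.45 Å for N8-C4 turned out 0.03 Å too long, which counts as a hit.

Which motion carries us over the saddle point? C2-C1 makes up 74% of the stretching of the two forming bonds in the imaginary mode, and N8-C4 makes up 26% of the stretching of the two forming bonds in the imaginary mode.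

Next we want a second measure beside the distances. By bond order is meant the Wiberg bond order in the IAO basis, by charge the IAO charge, at B3LYP-D3(BJ)/def2-SVP. At the saddle point we read C2-C1 with a bond order of 0.29 at the transition state and N8-C4 with a bond order of 0.22. Within the two partners the same structure has C2-N5 with a bond order of 2.10, C1-C4 with a bond order of 1.58 and N5-N8 with a bond order of 1.39.

How far have the forming bonds come? C2-C1 has made 30% of its change in bond order, and N8-C4 has made 22% of its change in bond order. On average the two forming bonds stand at 26% of their change in bond order. The blind forecast that the transition state would be early holds: the transition state is early.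

Let us write the frontier orbitals of the two partners on the board. Partner A has the HOMO of partner A at -5.9 eV at B3LYP-D3(BJ)/def2-SVP and the LUMO of partner A at -1.5 eV at B3LYP-D3(BJ)/def2-SVP. Partner B has the HOMO of partner B at -6.3 eV at B3LYP-D3(BJ)/def2-SVP and the LUMO of partner B at 0.9 eV at B3LYP-D3(BJ)/def2-SVP. Pairing them across the two molecules, the gap from the HOMO of partner B to the LUMO of partner A at B3LYP-D3(BJ)/def2-SVP, 4.8 eV, is smaller than the gap from the HOMO of partner A to the LUMO of partner B at B3LYP-D3(BJ)/def2-SVP, 6.8 eV. Charge moves between the partners as well: partner B has given up 0.04 e of charge at the transition state, and partner A has taken up 0.04 e of charge at the transition state.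

That leaves the energies, which we have kept for the end of the board. What follows is free energy (harmonic, 1 M) at ωB97M-V/def2-TZVP on geometries from B3LYP-D3(BJ)/def2-SVP in the gas phase, with each barrier counted from the separated molecules, wherever nothing else is named.

Distortion of each partner has its price, and the electronic distortion energy of partner B at B3LYP-D3(BJ)/def2-SVP in the gas phase, 4.8 kcal/mol, is smaller than that of partner A, 14.3 kcal/mol. The 14.3 kcal/mol of electronic energy to distort partner A, the 4.8 kcal/mol of electronic energy to distort partner B and the electronic interaction energy of -12.1 kcal/mol between them add up to the barrier of 7.0 kcal/mol in electronic energy above the separated molecules at B3LYP-D3(BJ)/def2-SVP in the gas phase.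

Over the whole step the calculation has a reaction energy of -47.3 kcal/mol at ωB97M-V/def2-TZVP//B3LYP-D3(BJ)/def2-SVP in the gas phase, in free energy (harmonic, 1 M), between the separate, relaxed molecules of the two sides.

Last comes the climb itself, and it comes out as a 21.8 kcal/mol barrier at ωB97M-V/def2-TZVP//B3LYP-D3(BJ)/def2-SVP in the gas phase, in free energy (harmonic, 1 M), above the separated molecules. The blind forecast of 19.0 kcal/mol for the barrier in free energy (harmonic, 1 M) above the separated molecules at ωB97M-V/def2-TZVP//B3LYP-D3(BJ)/def2-SVP in the gas phase turned out 2.8 kcal/mol too low.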